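`C/[N:7]=[N+:8](\C)[N-:3]C(=O)C(F)(F)F.C[CH:2]=[CH2:1]>>C[N:7]1[N:8](C)[N:3](C(=O)C(F)(F)F)[C@@H:2](C)[CH2:1]1`

`C/[N:7]=[N+:8](\C)[N-:3]C(=O)C(F)(F)F.C1CC1[CH:2]=[CH2:1]>>C[N:7]1[N:8](C)[N:3](C(=O)C(F)(F)F)[C@H:2](C2CC2)[CH2:1]1`

The two reactions shown share their class: either one, taken from left to right as drawn, is a 1,3-dipolar cycloaddition of an azimine to an alkene.

Same in both members: the azimine on the left-hand side, a chain of three nitrogens running N7, N8, N3. N7 carries a methyl group and has a double bond to N8. N8 carries a methyl group of its own and the formal positive charge. N3 carries the formal negative charge and a trifluoroacetyl group. Next to it on the left stands the alkene, with its double bond between C1 and C2; C1 is the methylene end. The right-hand side of each reaction is one neutral molecule, a saturated five-membered ring that runs N7, N8, N3, C2, C1 and back to N7. Two bonds are new there: N7-C1 forms and N3-C2 forms. N7-N8 drops to a single bond, and C1-C2 drops to a single bond. Neither pair of atoms comes apart, and no bond breaks in the drawing.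

The one changed group is the substituent on C2: a methyl group in the methyl member, a cyclopropyl group, joined through one of its ring carbons, in the cyclopropyl member. On the left-hand side it sits directly on the alkene carbon C2. On the right-hand side it sits on that same atom, now the ring carbon bonded to N3 and C1. On both sides, then, the group stands on an atom whose bonds change.

Both reaction energies are defined alike: the difference between the separate, relaxed molecules of the two sides, with the left-hand side subtracted; reactants and products keep the structures optimised at B3LYP-D3(BJ)/def2-SVP, where their harmonic frequencies are computed as well; what is compared throughout is the reaction energy at B3LYP-D3(BJ)/def2-SVP in the gas phase; reaction energies are ranked with their signs, the more negative being the lower, and not ranked at 1.0 kcal/mol or less apart; zero-point correction means adding, for each molecule, the energy that its harmonic vibrations keep at absolute zero.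

The reaction energies in electronic energy are -49.9 kcal/mol (the methyl member) and -45.8 kcal/mol (the cyclopropyl member), so that the methyl member lies 4.1 kcal/mol lower.

The methyl member's reaction energy in the zero-point-corrected energy amounts to -44.8 kcal/mol, the cyclopropyl member's to -41.1 kcal/mol, so that the methyl member lies 3.7 kcal/mol lower.

The difference, the cyclopropyl member's reaction energy less the methyl member's, is what a formal exchange would cost or give: the cyclopropyl member's reaction forwards together with the methyl member's backwards.

The step from electronic energy to the zero-point-corrected energy changes the reaction energy of the methyl member by +5.1 kcal/mol and that of the cyclopropyl member by +4.7 kcal/mol; with its sign, the difference is +4.1 kcal/mol before and +3.7 kcal/mol after the change, 0.4 kcal/mol apart.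

From 214 reactions of this class 289 pairs were formed and counted: by size, reaction energies shift by 4.7 kcal/mol in the median and differences change by 0.2 kcal/mol; eight in ten differences change by no more than 0.5 kcal/mol; for the 224 pairs that can be ranked in electronic energy, the ranking in the zero-point-corrected energy is the same in 217, reversed in none and too close to call in 7; this pair is part of that count.

If the pair is a new one of this class, the difference in electronic energy serves as the estimate in the zero-point-corrected energy, to within 0.5 kcal/mol eight times out of ten; in 217 of the 224 ranked pairs the lower member stays the same; one reaction energy alone shifts by 4.7 kcal/mol in the median, at least double the 0.2 kcal/mol of a difference; whether the harmonic treatment is right in itself, these counts do not say.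

This pair's own difference changes by 0.4 kcal/mol between the two settings, within the rule's 0.5 kcal/mol; the methyl member stays the lower member, in electronic energy and in the zero-point-corrected energy.

How often such an estimate holds was counted on some computed cases of the class; for further cases it may hold less often.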